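The bonds to be made and broken are read from the drawn reaction, `FC(F)(F)[C:9](=[O:5])[N-:2][N+:1]#[C:7]c1ccccc1>>FC(F)(F)[c:9]1[o:5][c:7](-c2ccccc2)[n:1][n:2]1`. The step drawn here, read from left to right, is a ring closure of an N-acyl nitrile imine to a 1,3,4-oxadiazole. The reactant, `[O:5]=[C:9]([N-:2][N+:1]#[C:7]c1ccccc1)C(F)(F)F`, holds no ring beyond its phenyl group. Its two nitrogens, N1 and N2, are bonded to each other, with a formal positive charge on N1 and a formal negative charge on N2. N2 is bonded to the carbonyl carbon C9, whose oxygen is O5, and C9 also bears the trifluoromethyl group. N1 is triply bonded to C7, and C7 bears the phenyl group. The product, `FC(F)(F)[c:9]1[n:2][n:1][c:7](-c2ccccc2)[o:5]1`, carries no formal charge on any atom. One bond forms, C7-O5, and it closes a five-membered ring of C9, O5, C7, N1 and N2. O5 has one neighbour in the reactant and two in the product, C9 and C7, while C7 has two neighbours in the reactant and three in the product. No bond of the drawing is lost outright. C9-O5, a double bond in the reactant, drops to a single bond. N2-C9, a single bond in the reactant, rises to a double bond in the Kekulé form of the product. C7-N1, a triple bond in the reactant, is a double bond in that form.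

Every structure stays as optimised in the gas phase; a solvent model changes the energy alone; a barrier is counted from the reactant at its lowest located minimum; all barriers rest on electronic energies from B3LYP-D3(BJ)/def2-SVP. This step has a barrier of 7.6 kcal/mol in the gas phase and one of 8.5 kcal/mol in a conductor-like polarizable continuum model of toluene; the shift with the change of medium is +0.9 kcal/mol. Across the 134 steps counted in this class, the shifts centre on a median of +0.8 kcal/mol, with eight of ten inside +0.3 kcal/mol to +1.0 kcal/mol; this step belongs to those counted and lies within that span. When a further step of the class is taken up, add 0.8 kcal/mol to the value in the gas phase, and the result estimates that step's barrier in the conductor-like model of toluene, the margin being 0.5 kcal/mol (so far does the span reach from its median); the margin is on the shift alone, not on how true the continuum model is; at 0.5 kcal/mol the margin is over half of the median's 0.8 kcal/mol: the rule says which way the barrier shifts rather than how far. Taking this step as the case, 7.6 kcal/mol plus 0.8 kcal/mol is 8.4 kcal/mol; the barrier computed in the conductor-like model of toluene is 8.5 kcal/mol, a distance of 0.1 kcal/mol, inside the margin; had nothing been added, 0.9 kcal/mol would lie between the two.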